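`[CH2:1]=[N+:9]=[N-:8].CCO[C:4]1=[CH:7]CCCC1`

Same in both reactions: `C=[N+]=[N-]` meets a six-membered carbon ring with one double bond, C4-C7, and C4 carries the substituent while C7 carries a hydrogen. The ethoxy reaction as drawn is `[CH2:1]=[N+:9]=[N-:8].CCO[C:4]1=[CH:7]CCCC1>>CCO[C@:4]12CCCC[C@H:7]1[N:8]=[N:9][CH2:1]2`, and the acetoxymethyl one is `[CH2:1]=[N+:9]=[N-:8].CC(=O)OC[C:4]1=[CH:7]CCCC1>>CC(=O)OC[C@@:4]12CCCC[C@@H:7]1[N:8]=[N:9][CH2:1]2`. Reading across either arrow, two bonds form, C1-C4 and N8-C7, and C4-C7 drops to a single bond, as does C1-N9. C1, C4, C7, N8 and N9 close a new ring of five atoms, with C1 between C4 and N9 and with N8 and N9 still joined to each other. C7 keeps its hydrogen.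

The one thing changed is the group on C4. C4 gains a bond here, placing the change directly on a reacting atom. In the ethoxy member an oxygen is bonded straight to C4. In the acetoxymethyl member a methylene carbon stands between C4 and the oxygen of the ester group.

Open questions for these notes: what does the change do to the barrier? Does the new bond at C4 look different at the transition state? Where on the two ring carbons does the charge differ?

Convention for the energies: here the level is ωB97M-V/def2-TZVP//B3LYP-D3(BJ)/def2-SVP in the gas phase, energies are told in electronic energy and a barrier is measured from the separated molecules, save where something else is named. In the calculation, going from the acetoxymethyl member to the ethoxy member raises the barrier in electronic energy above the separated molecules at ωB97M-V/def2-TZVP//B3LYP-D3(BJ)/def2-SVP in the gas phase by 5.5 kcal/mol, from 20.3 kcal/mol to 25.8 kcal/mol.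

On to the two transition states. For the charges, a reminder that by bond order is meant the Wiberg bond order in the IAO basis, by charge the IAO charge, at B3LYP-D3(BJ)/def2-SVP. The group sits on C4. The bond to ask about next is C1-C4, and in the optimised structures C1-C4 at the transition state of the acetoxymethyl member, 2.22 Å, is longer than that bond at the transition state of the ethoxy member, 2.17 Å. Turning to N8-C7 and the atoms of the diazo unit, the two members are about the same in the N8-C7 distance, the charge on C1 and the charge on N8, all at the transition state. How evenly do the two new bonds come in? C1-C4 and N8-C7 are about equally far along at the transition state of the acetoxymethyl member. As for position along the path, the transition state is early in both members.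

Back on C4, the atom carrying the group, the charge on C4 at the transition state of the acetoxymethyl member, -0.01 e, is more negative than that at the transition state of the ethoxy member, 0.20 e.

Where does the step end? The reaction energy in electronic energy between the separate, relaxed molecules of the two sides at ωB97M-V/def2-TZVP//B3LYP-D3(BJ)/def2-SVP in the gas phase for the ethoxy member, -33.6 kcal/mol, is higher than that for the acetoxymethyl member, -37.9 kcal/mol.

Worth noting the energies straight from the geometry level beside the main pair: the barrier in electronic energy above the separated molecules at B3LYP-D3(BJ)/def2-SVP in the gas phase for the acetoxymethyl member, 16.4 kcal/mol, is lower than that for the ethoxy member, 21.6 kcal/mol.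

That leaves C7, the ring carbon where N8 attaches. At that atom, the charge on C7 at the transition state of the acetoxymethyl member, -0.16 e, is more positive than that at the transition state of the ethoxy member, -0.23 e.

Does the charge on C7 at the transition state go along with the barrier here?

In this pair the lower barrier in electronic energy above the separated molecules at ωB97M-V/def2-TZVP//B3LYP-D3(BJ)/def2-SVP in the gas phase goes with the less negative charge on C7 at the transition state.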